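`C[S@@:9](=[N:3]C(=O)C#N)[C:8](C)(C)[CH3:2]`

I start with what sits around the reacting atoms. S9 carries a methyl group, a double bond to N3 and the tertiary alkyl carbon C8. N3 carries an acyl group, and the carbonyl carbon of that group holds a cyano group. C8 carries C2 and two further methyl groups. C2 is a methyl carbon, and H2 is one of its hydrogens.

I write the step down: `C[S@@:9](=[N:3]C(=O)C#N)[C:8](C)(C)[CH3:2]>>C[S:9][NH:3]C(=O)C#N.C[C:8](C)=[CH2:2]`.

I read the changes off the drawing. The N-H bond H2-N3 forms. H2-C2 breaks, and C8-S9 breaks. C2-C8 rises to a double bond, and N3-S9 drops to a single bond.

The step drawn here, read from left to right, is a syn elimination of a sulfilimine over five centres, the nitrogen taking the beta hydrogen, giving an alkene and a sulfenamide.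

How high is the saddle point? The forecaster reasoned that the two extra methyl groups on C8 would lower the barrier. It thought the acyl group would make N3 a poorer internal base. The forecaster argued that this would partly cancel that help. The forecaster judged that nitrogen on sulfur would be a more active internal base than oxygen on sulfur. It expected a barrier somewhat below that of a simple sulfoxide elimination.

Where does the step end? The forecaster reasoned that a weak sulfur-nitrogen double bond and the carbon-sulfur bond would be exchanged for a strong N-H bond and a carbon-carbon pi bond. It expected the electronic energy to run downhill.

I fix my convention now. Energies are given in electronic energy at ωB97M-V/def2-TZVP//B3LYP-D3(BJ)/def2-SVP in the gas phase and a barrier is counted from the reactant at its lowest located minimum, unless something else is named.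

The saddle point stands at a 33.2 kcal/mol barrier at ωB97M-V/def2-TZVP//B3LYP-D3(BJ)/def2-SVP in the gas phase, in electronic energy, above the reactant at its lowest located minimum. The blind forecast of 27.0 kcal/mol for the barrier in electronic energy above the reactant at its lowest located minimum at ωB97M-V/def2-TZVP//B3LYP-D3(BJ)/def2-SVP in the gas phase came out 6.2 kcal/mol too low.

I go through the kinds of energy one at a time. Zero-point energy comes next, and I write down a 29.5 kcal/mol barrier at ωB97M-V/def2-TZVP//B3LYP-D3(BJ)/def2-SVP in the gas phase, in electronic energy with zero-point energy, above the reactant at its lowest located minimum. Enthalpy is my next stop, with a 29.5 kcal/mol barrier at ωB97M-V/def2-TZVP//B3LYP-D3(BJ)/def2-SVP in the gas phase, in enthalpy, above the reactant at its lowest located minimum. For free energy I begin with the harmonic treatment and note a 29.1 kcal/mol barrier at ωB97M-V/def2-TZVP//B3LYP-D3(BJ)/def2-SVP in the gas phase, in free energy (harmonic, 1 atm), above the reactant at its lowest located minimum. The other standard state gives a 29.1 kcal/mol barrier at ωB97M-V/def2-TZVP//B3LYP-D3(BJ)/def2-SVP in the gas phase, in free energy (harmonic, 1 M), above the reactant at its lowest located minimum.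

The low modes need a word. The treatment after Grimme places each vibration's entropy between that of a harmonic oscillator and that of a free rotor, closer to the rotor the softer the vibration, while zero-point energy and enthalpy stay harmonic.

With that treatment I note a 29.3 kcal/mol barrier at ωB97M-V/def2-TZVP//B3LYP-D3(BJ)/def2-SVP in the gas phase, in free energy (low modes after Grimme, 1 atm), above the reactant at its lowest located minimum. Its other standard state gives a 29.3 kcal/mol barrier at ωB97M-V/def2-TZVP//B3LYP-D3(BJ)/def2-SVP in the gas phase, in free energy (low modes after Grimme, 1 M), above the reactant at its lowest located minimum.

Now the starting point of the count. The minimum at the reactant end of the path is a starting point of its own. Counting from there, I get a 33.2 kcal/mol barrier at ωB97M-V/def2-TZVP//B3LYP-D3(BJ)/def2-SVP in the gas phase, in electronic energy, above the minimum at the reactant end of the path.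

Last, where the step leads.

The path closes with a reaction energy of -1.2 kcal/mol at ωB97M-V/def2-TZVP//B3LYP-D3(BJ)/def2-SVP in the gas phase, in electronic energy, between the minima at the two ends of the path.

I also note a reaction energy of -7.8 kcal/mol at B3LYP-D3(BJ)/def2-SVP in the gas phase, in electronic energy, between the minima at the two ends of the path.

I finish on a reaction energy of 5.6 kcal/mol at ωB97M-V/def2-TZVP//B3LYP-D3(BJ)/def2-SVP in the gas phase, in electronic energy, between the separate, relaxed molecules of the two sides.

The blind forecast of -4.0 kcal/mol for the reaction energy in electronic energy between the separate, relaxed molecules of the two sides at ωB97M-V/def2-TZVP//B3LYP-D3(BJ)/def2-SVP in the gas phase came out 9.6 kcal/mol too low.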